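What happens to these two molecules in this step, and what barrier does the step have?

Start from the reaction as drawn: `Cl[C:3]1=[CH:7]C[CH:2]=[CH:8]1.N#C[C:5]#[C:1]C#N>>N#C[C:5]1=[C:1](C#N)[C@H:2]2C[C@@H:7]1[C:3](Cl)=[CH:8]2`. As drawn, from left to right, this step is a Diels-Alder reaction with an alkyne as the dienophile.

Take the ring partner. It is a five-membered carbon ring whose two double bonds are C7-C3 and C8-C2, joined through the single bond C3-C8. The remaining ring atom is a methylene carbon, bonded to both C7 and C2. A chlorine sits on C3, an inner carbon of the diene, and C8, the other inner carbon, carries one hydrogen. C7 and C2 are the two ends of the diene, and each carries one hydrogen. C7 is bonded directly to the carbon that bears the chlorine, while C2 is bonded to C8.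

The other molecule is an alkyne with the triple bond C5-C1 at its centre. C5 and C1 each bear a cyano group, and neither carries a hydrogen. As drawn, the two alkyne carbons are alike, and only their labels tell them apart.

Two bonds form: C7-C5 and C2-C1. C7-C3 drops to a single bond. C8-C2 drops to a single bond. C3-C8 rises to a double bond. C5-C1, a triple bond in the alkyne, drops to a double bond. At the saddle point, the reacting atoms form a ring of six atoms.

New in the product is a bridged bicycle, in which the methylene carbon forms the bridge between C2 and C7. The chlorine now stands on the double bond C3-C8, and the two cyano groups stand on the double bond C5-C1.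

Gas phase, electronic energies, barriers from the separated molecules; the geometries come from B3LYP-D3(BJ)/def2-SVP. This step's barrier is 7.2 kcal/mol at B3LYP-D3(BJ)/def2-SVP and 11.4 kcal/mol at ωB97M-V/def2-TZVP: it moves by +4.2 kcal/mol. Its class, 78 steps computed alike, has a median of +5.5 kcal/mol for that change, with eight of ten from +3.9 kcal/mol to +7.8 kcal/mol: this step lies inside that span. What to allow for on a next step of this class computed alike: 2.3 kcal/mol around the barrier at B3LYP-D3(BJ)/def2-SVP with the class's median added, as in eight of ten or more of these steps. For this step the sum is 12.7 kcal/mol and the barrier at ωB97M-V/def2-TZVP 11.4 kcal/mol: 1.3 kcal/mol apart, within the allowance.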